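Two bonds have to be made in `COC[N:5]=[N+:9]=[N-:4].O=S(=O)(c1ccc(Cl)cc1)[C:8]#[N:7]>>COC[n:5]1[n:9][n:4][n:7][c:8]1S(=O)(=O)c1ccc(Cl)cc1`: N5-C8 and N4-N7. No bond is drawn as breaking. As drawn, from left to right, this step is a 1,3-dipolar cycloaddition of an organic azide to a cyano group. Partner A is `COC[N:5]=[N+:9]=[N-:4]`, which bears N4, N5 and N9, and partner B is `[N:7]#[C:8]S(=O)(=O)c1ccc(Cl)cc1`, which bears N7 and C8. N5 carries the methoxymethyl group, C8 carries the sulfonyl group with its chlorophenyl ring, and N4, at the other end of the azide chain, bears no group. The product contains a ring of five atoms. N9-N4 and C8-N7 stay bonded, and what becomes of them has yet to be seen.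

A careful reader takes nothing from this drawing on trust. Does one transition state carry both new bonds, or does the path pause between them? In the calculation, the path has a single stage. How long are the new bonds at that point? The optimised structure has a single imaginary frequency of 393i cm-1 and N5-C8 at 1.85 Å and N4-N7 at 2.30 Å at the transition state. For scale, the ring has N5-C8 at 1.35 Å at the product end of the path and N4-N7 at 1.35 Å.

Lengths leave open how much bond exists at the saddle point; the bond orders are of Wiberg's kind, in the IAO basis and the charges are IAO charges, at B3LYP-D3(BJ)/def2-SVP. The bond order of N4-N7 at the transition state, 0.26, is smaller than that of N5-C8, 0.45. The two links that stay bonded carry an N9-N4 bond order of 2.23 at the transition state and a C8-N7 bond order of 2.48. Where between reactant and product does this structure lie? Here the two forming bonds have made 27% of their change in bond order on average, and the transition state is early.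

Which partner gives electrons? Partner A has given up 0.21 e of charge at the transition state. Where on that partner does the charge leave? N5 carries -0.34 e on N5 at the reactant end of the path and then -0.18 e on N5 at the transition state. Do the frontier orbitals point the same way? The gap from the HOMO of partner A to the LUMO of partner B at B3LYP-D3(BJ)/def2-SVP, 4.9 eV, is smaller than the gap from the HOMO of partner B to the LUMO of partner A at B3LYP-D3(BJ)/def2-SVP, 7.1 eV.

What does it cost to bend each partner into shape? Energies now enter the account, and energies are given in free energy (harmonic, 1 M) at ωB97M-V/def2-TZVP//B3LYP-D3(BJ)/def2-SVP in the gas phase and a barrier is counted from the separated molecules, unless something else is named. The electronic distortion energy of partner A at B3LYP-D3(BJ)/def2-SVP in the gas phase, 17.8 kcal/mol, is larger than that of partner B, 8.9 kcal/mol. Against that cost stands an electronic interaction energy of -20.1 kcal/mol between the two distorted partners at the transition state at B3LYP-D3(BJ)/def2-SVP in the gas phase.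

How high is the climb from the separated molecules? The calculation gives a barrier of 26.5 kcal/mol in free energy (harmonic, 1 M) above the separated molecules at ωB97M-V/def2-TZVP//B3LYP-D3(BJ)/def2-SVP in the gas phase. And where does the step end? It ends at a reaction energy of -23.2 kcal/mol in free energy (harmonic, 1 M) between the separate, relaxed molecules of the two sides at ωB97M-V/def2-TZVP//B3LYP-D3(BJ)/def2-SVP in the gas phase.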